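Notes to self on the methyl shift in `C/[CH:8]=[C:1](\C)[C:7]([CH3:9])=O`, going to `CC(=C=O)C(C)C`.

On seeing the structures, the forecaster thought of a thermal shift of a methyl group across the three-carbon frame C7, C1, C8. The forecaster reasoned that a saturated carbon would migrate poorly in this way. It reasoned that the methyl carbon has neither a lone pair nor a pi system of its own, so partial bonding to both ends at once would get no support. The methyl should then sit bridged over the frame with long, weak partial bonds to both C7 and C8. The forecaster argued that a large portion of the old bond's energy would be spent before the new bond could pay anything back, and that the barrier should therefore be very high. The oxygen on C7 was thought to help the fragment left behind somewhat, though the forecaster judged that this would not make the shift easy. The forecaster also assumed that the product would be less stable than the starting enone, and it inferred that the saddle point should lie toward the product side.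

Now the structures as drawn, with labels: `C/[CH:8]=[C:1](\C)[C:7](=O)[CH3:9]>>C[CH:8]([C:1](C)=[C:7]=O)[CH3:9]`. C9 is the methyl carbon on the carbonyl carbon C7. C9-C7 breaks and C9-C8 forms. C7, C1, C8 and C9 are the reacting atoms, and at the transition state they make a ring of four atoms.

Geometry to begin with. The bond to be given up starts with C9-C7 measuring 1.52 Å at the reactant end of the path. The optimised saddle point has C9-C7 measuring 2.08 Å at the transition state. For this distance, the forecast of 2.15 Å for C9-C7 came out 0.07 Å too long, which counts as a hit. On the other side of the methyl carbon the calculation finds C9-C8 measuring 2.21 Å. The forecast of 2.25 Å for C9-C8 came out 0.04 Å too long, which counts as a hit. That contact ends up with C9-C8 measuring 1.53 Å at the product end of the path. The saddle point carries a single imaginary frequency of 878i cm-1.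

Next question: how far have the bonds come at that point? A convention to keep in mind: by bond order is meant the Wiberg bond order in the IAO basis, by charge the IAO charge, at B3LYP-D3(BJ)/def2-SVP. The migrating carbon is tied to the frame by a bond order of 0.43 for C9-C7 at the transition state and a bond order of 0.41 for C9-C8. In the frame itself the computed values are a bond order of 1.41 for C7-C1 and a bond order of 1.28 for C1-C8. As a summary of progress, on average the two forming and breaking bonds stand at 49% of their change in bond order. Also worth noting, along the path the bonds change in one stage. Position of the saddle point: the blind forecast that the transition state would be late does not hold: the saddle point is central.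

Finally the energy. Convention for my later self: barriers are counted from the minimum at the reactant end of the path; unless something else is named they are given in electronic energy, in the gas phase, at ωB97M-V/def2-TZVP//B3LYP-D3(BJ)/def2-SVP. The path's two ends are separated by a reaction energy in electronic energy between the minima at the two ends of the path at ωB97M-V/def2-TZVP//B3LYP-D3(BJ)/def2-SVP in the gas phase that comes to 8.5 kcal/mol. The climb to the four-membered saddle point comes out as an 87.6 kcal/mol barrier in electronic energy above the minimum at the reactant end of the path at ωB97M-V/def2-TZVP//B3LYP-D3(BJ)/def2-SVP in the gas phase. Against that number, the blind forecast of 75.0 kcal/mol for the barrier in electronic energy above the minimum at the reactant end of the path at ωB97M-V/def2-TZVP//B3LYP-D3(BJ)/def2-SVP in the gas phase came out 12.6 kcal/mol too low.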